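Let us write the step up and read what sits on the reacting atoms: `C=CC[N:2]=[N+:3]=[N-:4].Fc1ccccc1[C:6]#[CH:5]>>C=CC[n:2]1[n:3][n:4][c:6](-c2ccccc2F)[cH:5]1`. On the azide, N2 carries the allyl group, N3 stands in the middle of the nitrogen chain, and N4 is the terminal nitrogen with no substituent. On the alkyne, C5 carries its hydrogen and C6 carries the aryl ring. That ring has a fluorine on the carbon next to the one bonded to C6.

Now the changes as drawn. Two bonds form, N2-C5 and N4-C6. The product holds a five-membered ring of three nitrogens and two carbons. The allyl group stays on N2, the aryl ring stays on C6, and C5 keeps its hydrogen. The carbon-carbon double bond of the allyl group stands unchanged in the product.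

As drawn, from left to right, this step is a 1,3-dipolar cycloaddition of an azide to an alkyne.

So we have one saddle point between these two ends, and a few questions for the board. How high is it? What exactly do we mean when we quote its height? If we leave the structures alone and change only the way the energy is evaluated, what number comes out each time?

Let us fix our terms: the setting, unless another is named: electronic energy, ωB97M-V/def2-TZVP//B3LYP-D3(BJ)/def2-SVP, the gas phase; a barrier is measured from the separated molecules. For this saddle point, the calculation gives a 19.6 kcal/mol barrier at ωB97M-V/def2-TZVP//B3LYP-D3(BJ)/def2-SVP in the gas phase, in electronic energy, above the separated molecules.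

The structures on the board stay put from here on, and only the energy evaluated on them differs. We can write the whole row at once. One set of structures, the saddle point and the minima on both sides as optimised at B3LYP-D3(BJ)/def2-SVP, gives a barrier in electronic energy above the separated molecules in the gas phase of 13.3 kcal/mol at B3LYP-D3(BJ)/def2-SVP, 21.8 kcal/mol at M06-2X/def2-TZVP, 12.9 kcal/mol at PBE0-D3(BJ)/def2-SVP, 17.2 kcal/mol at PBE0-D3(BJ)/def2-TZVP and 19.6 kcal/mol at ωB97M-V/def2-TZVP.

Next we take the shifts one at a time. From B3LYP-D3(BJ)/def2-SVP to PBE0-D3(BJ)/def2-SVP//B3LYP-D3(BJ)/def2-SVP the barrier, counted from the separated molecules, moves by 0.4 kcal/mol, which counts as about the same; both barriers are in electronic energy in the gas phase. Then we write the second comparison beside it. From B3LYP-D3(BJ)/def2-SVP to PBE0-D3(BJ)/def2-TZVP//B3LYP-D3(BJ)/def2-SVP the barrier, counted from the separated molecules, rises by 3.9 kcal/mol; both barriers are in electronic energy in the gas phase. The third comparison goes underneath. From B3LYP-D3(BJ)/def2-SVP to M06-2X/def2-TZVP//B3LYP-D3(BJ)/def2-SVP the barrier, counted from the separated molecules, rises by 8.5 kcal/mol; both barriers are in electronic energy in the gas phase.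

That leaves the far end of the path, the ring on the right of our drawing. The step has a -74.0 kcal/mol reaction energy at ωB97M-V/def2-TZVP//B3LYP-D3(BJ)/def2-SVP in the gas phase, in electronic energy, between the minima at the two ends of the path. We also write down a -72.4 kcal/mol reaction energy at B3LYP-D3(BJ)/def2-SVP in the gas phase, in electronic energy, between the minima at the two ends of the path.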